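Question: what barrier and reaction energy does this step have at each of three levels of theory, and how far do the barriers differ from level to level?

In `[CH:5]#[N+:8][NH-:4]`, the terminal carbon C5 carries one hydrogen and is joined to N8, which bears the positive charge; N8 is bonded to N4, which carries a hydrogen and the negative charge. In `C/[CH:6]=[CH:2]/OC(F)(F)F`, the double bond joins C6, which bears a methyl group, to C2, which bears the oxygen of the trifluoromethoxy group. The reaction as drawn is `[CH:5]#[N+:8][NH-:4].C/[CH:6]=[CH:2]/OC(F)(F)F>>C[C@H:6]1[CH:5]=[N:8][NH:4][C@@H:2]1OC(F)(F)F`. As drawn, from left to right, this step is a 1,3-dipolar cycloaddition of a nitrile imine to an alkene. Two bonds form, C5-C6 and N4-C2. C6-C2 drops to a single bond, and C5-N8 is drawn triple on the left and double on the right. The product is a five-membered ring of C6, C5, N8, N4 and C2, with the methyl group on C6 and the trifluoromethoxy group on C2. At the saddle point, the reacting atoms form a ring of five atoms.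

The saddle point and the minima on both sides were optimised at B3LYP-D3(BJ)/def2-SVP; each other level is a single point on those geometries. How high is the barrier at each level, and what reaction energy does each give? For the energies, the level is B3LYP-D3(BJ)/def2-SVP in the gas phase, the energies are given in electronic energy and a barrier is counted from the separated molecules, unless something else is named.

The optimised saddle point comes with a 6.9 kcal/mol barrier at B3LYP-D3(BJ)/def2-SVP in the gas phase, in electronic energy, above the separated molecules. Taking the levels one functional after another, the first single point yields a 13.8 kcal/mol barrier at B3LYP/def2-SVP//B3LYP-D3(BJ)/def2-SVP in the gas phase, in electronic energy, above the separated molecules. The second single point yields a 6.5 kcal/mol barrier at PBE0-D3(BJ)/def2-SVP//B3LYP-D3(BJ)/def2-SVP in the gas phase, in electronic energy, above the separated molecules.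

Now the reaction energies, in the same order of levels. The geometry's own level has a reaction energy of -66.9 kcal/mol at B3LYP-D3(BJ)/def2-SVP in the gas phase, in electronic energy, between the separate, relaxed molecules of the two sides. The first single point brings a reaction energy of -61.0 kcal/mol at B3LYP/def2-SVP//B3LYP-D3(BJ)/def2-SVP in the gas phase, in electronic energy, between the separate, relaxed molecules of the two sides. The second brings a reaction energy of -75.7 kcal/mol at PBE0-D3(BJ)/def2-SVP//B3LYP-D3(BJ)/def2-SVP in the gas phase, in electronic energy, between the separate, relaxed molecules of the two sides.

What remains is the shift of each barrier against the geometry's own level. At B3LYP-D3(BJ)/def2-SVP, in electronic energy, the D3(BJ) dispersion term lowers the barrier, counted from the separated molecules, by 6.9 kcal/mol. For the remaining level, with B3LYP-D3(BJ)/def2-SVP as the reference, PBE0-D3(BJ)/def2-SVP//B3LYP-D3(BJ)/def2-SVP moves the barrier, counted from the separated molecules, by no more than 0.4 kcal/mol, in electronic energy in the gas phase: the two values count as about the same.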